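Two bonds have to be made in `O=C[C:9]([CH:8]=[CH2:4])=[CH2:5].C1CC[C:2](=[S:6])C1>>O=C[C:9]1=[CH:8][CH2:4][S:6][C:2]2(CCCC2)[CH2:5]1`: C5-C2 and C4-S6. C5 is the methylene end on C9, C4 is the methylene end on C8, and C2 and S6 are the two atoms of the thiocarbonyl group. Nothing has to break outright: C2-S6 drops to a single bond, C5-C9 and C8-C4 each drop to a single bond, and C9-C8 rises to a double bond. The product `O=C[C:9]1=[CH:8][CH2:4][S:6][C:2]2(CCCC2)[CH2:5]1` has a six-membered ring that holds the sulfur, and the five-membered carbon ring stays on as a second ring sharing one carbon with it. The formyl group remains on C9.

The step drawn here, read from left to right, is a hetero-Diels-Alder reaction of a diene with a thiocarbonyl compound.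

What does the calculation locate between these structures? The saddle point and the minima on both sides were optimised at B3LYP-D3(BJ)/def2-SVP in the gas phase. Every further level below is a single point on those geometries. Does the barrier keep its value at those levels? Does the reaction energy?

Unless the sentence names something else, read every energy as electronic energy at B3LYP-D3(BJ)/def2-SVP in the gas phase and every barrier as measured from the separated molecules.

How high is the barrier at the geometry's own level? The calculation finds a 7.2 kcal/mol barrier above the separated molecules, in electronic energy at B3LYP-D3(BJ)/def2-SVP in the gas phase. What is the energy balance of the whole step? The optimised structures give a -41.7 kcal/mol reaction energy between the separate, relaxed molecules of the two sides, in electronic energy at B3LYP-D3(BJ)/def2-SVP in the gas phase.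

What do single points at M06-2X/6-31G(d) give? The saddle point comes out with a 10.9 kcal/mol barrier above the separated molecules, in electronic energy at M06-2X/6-31G(d)//B3LYP-D3(BJ)/def2-SVP in the gas phase. For the whole step, this single point gives a -45.3 kcal/mol reaction energy between the separate, relaxed molecules of the two sides, in electronic energy at M06-2X/6-31G(d)//B3LYP-D3(BJ)/def2-SVP in the gas phase. From B3LYP-D3(BJ)/def2-SVP to M06-2X/6-31G(d)//B3LYP-D3(BJ)/def2-SVP the barrier, counted from the separated molecules, rises by 3.7 kcal/mol; both barriers are in electronic energy in the gas phase.

Now a level with the basis set of the optimisation and another functional, ωB97X-D/def2-SVP: what are its values? The saddle point has a 12.7 kcal/mol barrier above the separated molecules, in electronic energy at ωB97X-D/def2-SVP//B3LYP-D3(BJ)/def2-SVP in the gas phase. The two sides of the step stand at a -46.7 kcal/mol reaction energy between the separate, relaxed molecules of the two sides, in electronic energy at ωB97X-D/def2-SVP//B3LYP-D3(BJ)/def2-SVP in the gas phase. From B3LYP-D3(BJ)/def2-SVP to ωB97X-D/def2-SVP//B3LYP-D3(BJ)/def2-SVP the barrier, counted from the separated molecules, rises by 5.5 kcal/mol; both barriers are in electronic energy in the gas phase.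

What happens when that functional stays and the basis set changes, in ωB97X-D/def2-TZVP? Here the saddle point has a 15.6 kcal/mol barrier above the separated molecules, in electronic energy at ωB97X-D/def2-TZVP//B3LYP-D3(BJ)/def2-SVP in the gas phase. The step as a whole comes to a -41.8 kcal/mol reaction energy between the separate, relaxed molecules of the two sides, in electronic energy at ωB97X-D/def2-TZVP//B3LYP-D3(BJ)/def2-SVP in the gas phase. From B3LYP-D3(BJ)/def2-SVP to ωB97X-D/def2-TZVP//B3LYP-D3(BJ)/def2-SVP the barrier, counted from the separated molecules, rises by 8.4 kcal/mol; both barriers are in electronic energy in the gas phase.

One level remains, with that basis set and a different functional: what are its values? Its single point on the saddle point gives a 14.0 kcal/mol barrier above the separated molecules, in electronic energy at ωB97M-V/def2-TZVP//B3LYP-D3(BJ)/def2-SVP in the gas phase. For the whole step it gives a -43.6 kcal/mol reaction energy between the separate, relaxed molecules of the two sides, in electronic energy at ωB97M-V/def2-TZVP//B3LYP-D3(BJ)/def2-SVP in the gas phase. From B3LYP-D3(BJ)/def2-SVP to ωB97M-V/def2-TZVP//B3LYP-D3(BJ)/def2-SVP the barrier, counted from the separated molecules, rises by 6.8 kcal/mol; both barriers are in electronic energy in the gas phase.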